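`c1ccc2c(c1)CO[C@@H](n1cnc3c1ncn[c:3]3[I:2])CS2.[Cu:4]<-1(<-[NH:6](CC[NH]1C)C)[N:5]1C(=[O:1])CCC1>>[Cu:4]<-1([N:5]2C(CCC2)=[O:1])([I:2])(<-[NH:6](C)CC[NH]1C)[c:3]1ncnc2c1ncn2[C@@H]1OCc2c(cccc2)SC1`. The drawing shows an iodopurine and a copper complex. Its organic end is a benzene ring fused to a ring that holds oxygen and sulfur, and the carbon bonded to that ring oxygen carries the purine through a ring nitrogen. Across the purine, C3 bears I2, and from there the walk passes to the metal, Cu4. At the start Cu4 holds dimethylethylenediamine and a deprotonated pyrrolidinone. N5 belongs to the ring whose carbonyl carbon bears O1, while H6 sits on a nitrogen of the diamine. OrbMol v2 (a neural network potential) supplied both geometries and energies. The action gathers around C3, I2 and Cu4. What happens here is the cleavage of an aryl-halogen bond at a neutral copper complex, an oxidative addition. By the drawing, Cu4-C3 and Cu4-I2 form, and C3-I2 breaks.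

The drawing leaves several matters open. How do the partners stand at the outset, and does the iodopurine already touch the metal? The two drawn molecules make up one complex at the start, and at the start the aryl halide lies beside the complex and is not bound to Cu4, so the barrier holds its whole approach. Which spin state do the points share? All three points were computed with paired spins, as a singlet. How far has the cleavage gone at the top, and how firmly do the new contacts hold? C3-I2 reads 2.31 Å at the top, against 2.09 Å at the outset and 2.90 Å at the finish. Cu4-C3 is 2.06 Å at the top and 1.90 Å at the finish, and Cu4-I2 is 2.59 Å at the top and 2.53 Å at the finish. What happens at the amide nitrogen, and which angles open around Cu4? At the top Cu4-N5 is 1.98 Å, at the finish 1.96 Å. At the top the angle C3-Cu4-I2 is 58°, at the finish 80°, and at the top the angle N5-Cu4-C3 is 98°, at the finish 89°. Does H6 reach toward O1 during the step? At the outset the distance H6···O1 is 2.0 Å, at the top 1.7 Å, at the finish 1.7 Å.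

The energies remain. OrbMol v2 aims to copy ωB97M-V/def2-TZVPD; a small network taught at this level on similar steps corrected its electronic energies. Zero-point energy is left out of the electronic energies. Barriers are counted from the first minimum, as gas-phase electronic energy, where nothing else is named. The step carries an activation barrier of 5.6 kcal/mol in electronic energy. The start is one located arrangement of the partners, in one conformer, which need not be the lowest. The step ends 2.5 kcal/mol above its start in electronic energy, which leaves 3.1 kcal/mol in electronic energy for the reverse step. The thermal terms stem from the potential without the correction. The same points give an activation barrier of 4.8 kcal/mol in free energy (298 K, one atmosphere, low modes treated after Grimme), and the free energy of the step at 298 K comes to 2.1 kcal/mol. Copper holds one nitrogen of the chelating ligand only loosely at the end of this step.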